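The forecaster could see the two structures, the bonds that change, the level and medium of the calculation and what was asked, and it had no number from that calculation in view. The step is drawn as `CCOC(=O)C[S:5]C.C1C[CH:8]([Br:6])C1>>CCOC(=O)C[S@+:5](C)[CH:8]1CCC1.[Br-:6]`. The step drawn here, read from left to right, is a bimolecular alkylation of a sulfide by an alkyl halide to a sulfonium salt. Partner A is `CCOC(=O)C[S:5]C`, which bears S5, and partner B is `[Br:6][CH:8]1CCC1`, which bears Br6 and C8.

In partner A, S5 carries a methyl group and a methylene group, and that methylene group bears the ester group. Partner B is a four-membered carbon ring with one bromine atom. Br6 is bonded to C8, a carbon of that ring. On the product side S5 has three carbon neighbours and a formal positive charge, and Br6 stands alone as bromide. Two bonds change: S5-C8 forms and C8-Br6 breaks.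

From these structures the forecaster reasoned toward a barrier. It reasoned that two neutral partners giving an ion pair would have to pay for the charge separation. The forecaster argued that the ester group should pull electron density from S5 and that this sulfur would be a somewhat weaker nucleophile. It expected the ring to resist the flattening of C8 needed on the way to the transition state, and it judged this bromide slower than an open-chain secondary bromide. These features were expected to push the free-energy barrier above that of a simple methyl or primary case. The forecaster expected C8-Br6 to be stretched beyond its normal length at the transition state. It expected S5-C8 to have closed from a long nonbonded separation to a length above that of a normal single bond. The forecaster concluded that both bonds would be extended to a comparable degree and that the transition state would sit in the middle of the path.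

The calculation takes up these questions in the same sequence. From here on, energies are given in free energy (low modes after Grimme, 1 M) at ωB97M-V/def2-TZVP//B3LYP-D3(BJ)/ma-def2-SVP (with p functions on hydrogen) in a conductor-like polarizable continuum model of acetonitrile, unless something else is named, and a barrier is counted from the complex of the two partners; the geometries were optimised in that medium too. The path has a single stage. How high is that stage? The electronic profile shows a 15.6 kcal/mol barrier in electronic energy above the separated molecules at B3LYP-D3(BJ)/ma-def2-SVP (with p functions on hydrogen) in a conductor-like polarizable continuum model of acetonitrile. In free energy the calculation reaches a 26.0 kcal/mol barrier in free energy (low modes after Grimme, 1 M) above the complex of the two partners at ωB97M-V/def2-TZVP//B3LYP-D3(BJ)/ma-def2-SVP (with p functions on hydrogen) in a conductor-like polarizable continuum model of acetonitrile. The blind forecast of 27.0 kcal/mol for the barrier in free energy (low modes after Grimme, 1 M) above the complex of the two partners at ωB97M-V/def2-TZVP//B3LYP-D3(BJ)/ma-def2-SVP (with p functions on hydrogen) in a conductor-like polarizable continuum model of acetonitrile lies 1.0 kcal/mol over the calculated value and counts as a hit. The step as a whole comes with a -3.3 kcal/mol reaction energy in free energy (low modes after Grimme, 1 M) between the minima at the two ends of the path at ωB97M-V/def2-TZVP//B3LYP-D3(BJ)/ma-def2-SVP (with p functions on hydrogen) in a conductor-like polarizable continuum model of acetonitrile.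

What does it take to bring the two partners into the geometry of the barrier top? The electronic distortion energy of partner A at B3LYP-D3(BJ)/ma-def2-SVP (with p functions on hydrogen) in a conductor-like polarizable continuum model of acetonitrile, 0.6 kcal/mol, is smaller than that of partner B, 27.4 kcal/mol. Set beside these distortions is an electronic interaction energy of -12.3 kcal/mol between the two distorted partners at the transition state at B3LYP-D3(BJ)/ma-def2-SVP (with p functions on hydrogen) in a conductor-like polarizable continuum model of acetonitrile.

How far apart do the reacting atoms stand at that point? The optimised structure has S5-C8 measuring 2.64 Å at the transition state, beside S5-C8 measuring 1.83 Å at the product end of the path. On that bond, the blind forecast of 2.35 Å for S5-C8 at the transition state is 0.29 Å shorter than the calculated value. At the bromine end, the structures along the path have C8-Br6 measuring 1.99 Å at the reactant end of the path and C8-Br6 measuring 2.75 Å at the transition state. The forecast of 2.45 Å for C8-Br6 is 0.30 Å shorter than the calculated value. The three reacting atoms define an angle S5-C8-Br6 of 153° at the transition state.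

How has the charge moved by then? Bond orders are Wiberg bond orders in the IAO basis and charges are IAO charges, at B3LYP-D3(BJ)/ma-def2-SVP (with p functions on hydrogen). On sulfur the calculation has a charge of 0.08 e on S5 at the reactant end of the path and a charge of 0.25 e on S5 at the transition state. The ring carbon carries a charge of -0.10 e on C8 at the reactant end of the path and a charge of 0.08 e on C8 at the transition state. The bromine carries a charge of -0.15 e on Br6 at the reactant end of the path and a charge of -0.74 e on Br6 at the transition state. Counted by molecule, partner A has given up 0.25 e of charge at the transition state, and partner B has taken up 0.25 e of charge at the transition state.

The bond orders take up the remaining question. The transition state carries a bond order of 0.30 for S5-C8 at the transition state and a bond order of 0.33 for C8-Br6. S5-C8 has covered 32% of the way to its product bond order, and C8-Br6 has covered 66% of the way to its product bond order. The two forming and breaking bonds have made 49% of their change in bond order on average. As to the position of this structure on the path, the blind forecast that the transition state would be central holds: the transition state is central.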